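What can be read off the drawing before anything is computed? The 4-methylphenyl member runs as `O=c1o[cH:1][cH:5][cH:4][cH:8]1.Cc1ccc([CH:7]=[CH2:2])cc1>>Cc1ccc([C@H:7]2[C@@H:8]3C(=O)O[C@@H:1]([CH:5]=[CH:4]3)[CH2:2]2)cc1`. The ring `O=c1[cH:8][cH:4][cH:5][cH:1]o1` has six atoms as drawn: the ring oxygen sits on C1 and the lactone carbonyl carbon on C8, and these two carbons take up the new bonds. The partner `[CH2:2]=[CH:7]c1ccc(C)cc1` bears its 4-methylphenyl group on C7 and only hydrogen on C2. The carbamoyl member keeps that ring and takes `[CH2:2]=[CH:7]C(N)=O`, with the carbamoyl group on C7 in the same place. In both members C8-C7 forms and C1-C2 forms. The one change stands on an atom that gains a bond.

What should a group there do to the barrier? The forecaster reasoned that the lactone carbonyl would pull density out of the ring. Such a ring should pair best with a partner that can donate electrons. The forecaster judged that the 4-methylphenyl group would donate through conjugation. It reasoned that the carbamoyl group would compete for the same electrons. The forecaster concluded that the 4-methylphenyl member would have the lower barrier, and that the gap would be clear.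

Unless something else is named, an energy here is an electronic energy at ωB97M-V/def2-TZVP on geometries from B3LYP-D3(BJ)/def2-SVP in the gas phase and a barrier is counted from the separated molecules. On the order of the two barriers, the blind forecast that the 4-methylphenyl member would have the lower barrier does not hold: the barrier in electronic energy above the separated molecules at ωB97M-V/def2-TZVP//B3LYP-D3(BJ)/def2-SVP in the gas phase for the carbamoyl member, 15.5 kcal/mol, is lower than that for the 4-methylphenyl member, 18.0 kcal/mol. The blind forecast of 2.5 kcal/mol for the gap by which the 4-methylphenyl member would lie below the other, both barriers taken in electronic energy above the separated molecules at ωB97M-V/def2-TZVP//B3LYP-D3(BJ)/def2-SVP in the gas phase, came out 5.0 kcal/mol too large. In the calculation, then, the barrier in electronic energy above the separated molecules at ωB97M-V/def2-TZVP//B3LYP-D3(BJ)/def2-SVP in the gas phase of the carbamoyl member lies 2.5 kcal/mol below that of the 4-methylphenyl member.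

What do the two transition states look like, bond by bond? A measure is needed before that can be answered: bond orders are Wiberg bond orders in the IAO basis, at B3LYP-D3(BJ)/def2-SVP. The group sits on C7, and the bond to ask about next is C8-C7. How far has it come in each member? The share of its change in bond order that C8-C7 has made at the transition state of the 4-methylphenyl member, 27%, is smaller than that at the transition state of the carbamoyl member, 33%. And what of C1-C2, at the carbon that carries only hydrogen? The two members are about the same in the mean share of their change in bond order that the two forming bonds have made and the share of its change in bond order that C1-C2 has made, all at the transition state. A sceptic still wants the sequence inside one member, and for the 4-methylphenyl member the calculation gives it: C1-C2 is further along than C8-C7 at the transition state of the 4-methylphenyl member.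

How evenly do the two bonds change in each member? The synchronicity at the transition state of the carbamoyl member, 0.81, is larger than that at the transition state of the 4-methylphenyl member, 0.68. Where does each step end, once both new bonds stand? For the products, the reaction energy in electronic energy between the separate, relaxed molecules of the two sides at ωB97M-V/def2-TZVP//B3LYP-D3(BJ)/def2-SVP in the gas phase for the 4-methylphenyl member, -29.1 kcal/mol, is higher than that for the carbamoyl member, -30.8 kcal/mol.

One question remains: how far does the gap between the barriers hang on the method? For the barriers once more, the barrier in electronic energy above the separated molecules at B3LYP-D3(BJ)/def2-SVP in the gas phase for the carbamoyl member, 11.0 kcal/mol, is lower than that for the 4-methylphenyl member, 13.3 kcal/mol.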